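Here is the reaction as drawn: `c1c(Cl)cc(Cl)c(c1)CNC(=O)/[CH:4]=[CH:5]/c1ccccc1.C1[CH:1]=[CH:7][CH:8]=[CH:9]1.c1c(C(F)(F)F)cc(cc1C(F)(F)F)NC(Nc1cc(C(F)(F)F)cc(c1)C(F)(F)F)=S>>Clc1cc(ccc1CNC(=O)[C@H:4]1[C@@H:9]2[CH:8]=[CH:7][C@@H:1](C2)[C@@H:5]1c1ccccc1)Cl.c1(cc(cc(C(F)(F)F)c1)NC(Nc1cc(cc(C(F)(F)F)c1)C(F)(F)F)=S)C(F)(F)F`. What was the forecaster's first thought? The forecaster thought the diaryl thiourea should come through unchanged and stay bound to the amide carbonyl oxygen. It reasoned that this contact should draw some electron density from the alkene and lower the alkene's acceptor orbital. Read left to right, the step is a Diels-Alder reaction of an unsaturated carbonyl compound with a thiourea beside it. The forecaster was given the drawings, the bonds that change, the method and what was asked, and no number.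

How high should the barrier be? The forecaster judged the amide a weak activator because nitrogen donation would compete with the carbonyl's pull on the alkene. It reasoned that the phenyl group on C5 should lose part of its conjugation with the alkene at the saddle point. It thought a group on each alkene carbon would make this partner much less reactive. The thiourea was thought to offset only part of this. It argued that association of the partners should earn no credit in the count, so the barrier should be larger than an estimate from separated partners.

And the two forming bonds? The forecaster reasoned that the carbonyl should polarise the alkene and make C5 the electrophilic end. It thought the thiourea would strengthen that polarisation. It expected bonding from C1 to C5 to be further on than bonding from C4 to C9, with negative charge pushed toward C4 and the bound carbonyl. It reasoned that the phenyl group should hinder C5 and stabilise radical-like character there. It concluded that the imbalance should be moderate.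

Now you can turn to the calculation. Energies and coordinates were produced by a neural network potential, OrbMol v2. The potential was trained to match ωB97M-V with def2-TZVPD. A small network taught on related steps at the potential's target DFT level corrected geometries and energies alike. The measure is gas-phase electronic energy, from the minimum on the reactant side; at the reactant end the molecules form a single complex.

What does the step cost? You find a barrier of 20.6 kcal/mol; the blind guess of 21.0 kcal/mol for the barrier proved 0.4 kcal/mol too high. And the energy of the whole step? Next comes a -24.3 kcal/mol reaction energy between the path's two minima, where the products remain together as one complex. Only one starting arrangement and conformer of the partners was followed.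

How far have the bonds changed at the transition state? Wiberg bond orders stem from GFN2-xTB. For the new bonds you read a bond order of 0.36 for C5-C1 in the transition structure and a bond order of 0.28 for C4-C9. The double bond of the alkene shows a bond order of 1.41 for C4-C5. Around the diene you read a bond order of 1.42 for C1-C7, a bond order of 1.41 for C7-C8 and a bond order of 1.48 for C8-C9.

What do the distances say? In the product you see C5-C1 measuring 1.57 Å at the end of the path and C4-C9 measuring 1.56 Å at the product end of the path. Now look at the saddle point again. The bond between C5 and C1 has C5-C1 at 2.11 Å at the transition state; the forecast of 2.10 Å for C5-C1 proved 0.01 Å too short. Its partner has C4-C9 of length 2.29 Å in the transition structure; the guess of 2.40 Å for C4-C9 lay 0.11 Å too long. The drawing leaves out a hydrogen bond from a hydrogen on nitrogen of the diaryl thiourea to a carbonyl oxygen, present at all three points. A hydrogen bond that is not drawn joins another hydrogen on nitrogen of the diaryl thiourea to a carbonyl oxygen at all three points. The carbonyl group on the alkene lies away from the diene (exo), and the other approach is not told here.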